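The forecaster thought at once of a hydrogen shift tied to a ring closure. That much can be read from the drawing. In `C[C:7](=[C:6]=O)[CH2:9]N` the hydrogen H9 sits on C9, the carbon that also carries the amino group. C9 is joined to C7, which bears a methyl group. C7 is joined by a double bond to C6, the carbon of the carbon-oxygen double bond. In `C[CH:7]1[C:6](=O)[CH:9]1N` the atoms C7, C6 and C9 make up a ring of three carbons. To get there, C9-H9 breaks, C7-H9 forms, and C9-C6 forms. The carbon-oxygen double bond is drawn the same on both sides.

The forecaster reasoned that the open chain should be the comfortable side and the small ring with its carbonyl group the costly one. It reasoned that a step running against the energy in this way should have a late transition state, one looking like the ring. The forecaster judged the amino group on C9 to be of mixed help, and it thought the methyl group on C7 would help only slightly. The barrier was expected to be high, because a hydrogen would have to move while the ring closes against an unfavourable energy. For the geometry, the forecaster pictured the C7-H9 contact as already fairly short, and it expected C9-C6 to be still forming and beyond its final length.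

Now the geometry of the saddle point, where the reacting atoms C7, C6, C9 and H9 form a ring of four atoms. The optimised structure has C7-H9 at 1.48 Å at the transition state, against C7-H9 at 1.10 Å at the product end of the path. The blind forecast of 1.30 Å for C7-H9 at the transition state was 0.18 Å too short. The ring-closing contact comes next, with C9-C6 at 1.54 Å, beside C9-C6 at 1.48 Å at the product end of the path. For this distance, the blind forecast of 1.90 Å for C9-C6 at the transition state was 0.36 Å too long. The bond that gives up the hydrogen stands with C9-H9 at 1.21 Å, set against C9-H9 at 1.11 Å at the reactant end of the path.

How far has each bond come? A word on definitions: bond orders are Wiberg bond orders in the IAO basis and charges are IAO charges, at B3LYP-D3(BJ)/def2-SVP. In the calculation, C9-C6 has made 90% of its change in bond order at the transition state, while C7-H9 has made 31% of its change in bond order. For the bond to the departing hydrogen, C9-H9 has made 34% of its change in bond order. Along the path C7-H9 lags behind C9-C6, and the path has a single stage. Over the set, on average the three forming and breaking bonds stand at 52% of their change in bond order at the transition state. As to where the saddle point lies on the way, the blind forecast that the transition state would be late does not hold: this is a central transition state.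

That leaves the energies. The convention is this: the level is ωB97M-V/def2-TZVP//B3LYP-D3(BJ)/def2-SVP in the gas phase and the energies are given in electronic energy, unless something else is named; a barrier is counted from the minimum at the reactant end of the path. The ring side comes out with a reaction energy in electronic energy between the minima at the two ends of the path at ωB97M-V/def2-TZVP//B3LYP-D3(BJ)/def2-SVP in the gas phase that comes to 18.2 kcal/mol. A second functional on the same geometries yields a 69.2 kcal/mol barrier in electronic energy above the minimum at the reactant end of the path at M06-2X/def2-TZVP//B3LYP-D3(BJ)/def2-SVP in the gas phase. The climb to the saddle point is a 67.2 kcal/mol barrier in electronic energy above the minimum at the reactant end of the path at ωB97M-V/def2-TZVP//B3LYP-D3(BJ)/def2-SVP in the gas phase. The blind forecast of 55.0 kcal/mol for the barrier in electronic energy above the minimum at the reactant end of the path at ωB97M-V/def2-TZVP//B3LYP-D3(BJ)/def2-SVP in the gas phase was 12.2 kcal/mol too low.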